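Which groups sit on or next to the reacting atoms of `CCC(=O)[N-:8][N+:1](C)=[CH2:4].NC(=O)[CH:5]=[CH2:6]>>CCC(=O)[N:8]1[N:1](C)[CH2:4][C@@H:5](C(N)=O)[CH2:6]1`?

In the charged molecule `CCC(=O)[N-:8][N+:1](C)=[CH2:4]`, N8 carries a formal negative charge and a propanoyl group, bonded through its carbonyl carbon. Its neighbour N1 carries a formal positive charge and a methyl group, and a double bond joins N1 to the methylene end C4. In the partner `NC(=O)[CH:5]=[CH2:6]`, C5 bears a carbamoyl group and one hydrogen, and a double bond joins C5 to the methylene end C6.

What kind of step do these two molecules make up?

As drawn, from left to right, this step is a 1,3-dipolar cycloaddition of an azomethine imine to an alkene.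

Which bonds change between the labelled atoms?

C4-C5 forms, and N8-C6 forms. C4-N1 drops to a single bond, and C5-C6 drops to a single bond.

What does the product look like as drawn?

The product `CCC(=O)[N:8]1[N:1](C)[CH2:4][C@@H:5](C(N)=O)[CH2:6]1` holds a five-membered ring of two nitrogens and three carbons, and neither nitrogen has a formal charge. C5 is now a stereocentre, drawn in one configuration.

Barriers are told in electronic energy, at B3LYP-D3(BJ)/def2-SVP; as its zero a barrier has the separated molecules; the geometries are those optimised in the gas phase, and a solvent model enters by single-point energies on them. This step has a barrier of 3.6 kcal/mol in the gas phase and one of 4.7 kcal/mol in a conductor-like polarizable continuum model of toluene, a shift of +1.1 kcal/mol with the change of medium. In the class as counted, 222 steps, eight of ten shifts lie from +0.8 kcal/mol to +2.6 kcal/mol, around a median of +1.6 kcal/mol; this step, itself counted, lies within that span. Should a further step of the class come up, the estimate of the barrier in the conductor-like model of toluene is the value in the gas phase plus 1.6 kcal/mol; that estimate has a margin of 1.0 kcal/mol, the span's greatest distance from the median; the margin speaks of the shift alone and leaves open whether the continuum model is right; with 1.0 kcal/mol of margin on 1.6 kcal/mol, eight cases of ten share the sign of the shift, while its size runs from +0.8 kcal/mol to +2.6 kcal/mol. For the step at hand, 3.6 kcal/mol plus 1.6 kcal/mol gives 5.2 kcal/mol, while the conductor-like model of toluene gives 4.7 kcal/mol, a distance of 0.5 kcal/mol, inside the margin; the barrier in the gas phase, left as it is, lies 1.1 kcal/mol from the value computed in the conductor-like model of toluene. The path computed for this step runs through the exo saddle point.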